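The starting structure `NC1=C(O)CN=N1` is a five-membered ring. Read around it with the labels of `N[C:5]1=[C:7]([OH:3])[CH2:1]N=N1`: C5 bears an amino group and is joined by a double bond to C7, C7 bears the hydroxyl group through O3, C7 is joined to the methylene carbon C1, and an azo unit leads from C1 back to C5. In the labels of the second path, `N[C:5]1=[C:7](O)[CH2:1][N:8]=[N:2]1`, the nitrogen atom next to C1 is N8 and the one next to C5 is N2. The methylene carbon is thus the atom at which the two paths part.

On path 1, written `N[C:5]1=[C:7]([OH:3])[CH2:1]N=N1>>[H]/[O+:3]=[C-:7]\[C:5]1(N)N=N[CH2:1]1`, the methylene carbon changes its partner within the carbon chain. The bond C1-C7 breaks and the bond C1-C5 forms. The ring of the product `[H]/[O+:3]=[C-:7]\[C:5]1(N)[CH2:1]N=N1` is four-membered and still holds the azo unit, while C7 stands outside the ring, drawn with a negative formal charge beside a positively charged O3. On path 2, written `N[C:5]1=[C:7](O)[CH2:1][N:8]=[N:2]1>>N[C:5](=[N+:2]=[N-:8])[C:7](O)=[CH2:1]`, the only bond that breaks is C1-N8. The ring opens to the chain `[CH2:1]=[C:7](O)[C:5](N)=[N+:2]=[N-:8]`, in which the two nitrogen atoms end the chain at C5 as a diazo group. C1-C7 and C5-N2 rise to double bonds, and C7-C5 drops to a single bond.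

From the structures alone, the forecaster reasoned that the shift of a carbon atom across a double bond would have to pass a bridged arrangement while the ring contracts. It reasoned that the destination would be a small ring joined to a divalent carbon, and that donation from the hydroxyl and amino groups could not make up for this. For the ring opening, the forecaster pictured the electrons of the breaking bond flowing into the nitrogen unit while the double bond of the ring moves outward. The forecaster thought that the amino and hydroxyl groups would stabilise the open diazo product, which is probably mistaken for the amino group, since a π donor on the diazo carbon usually destabilises a diazo compound. The forecaster judged that path 2 would have the lower barrier.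

For what follows, energies are given in electronic energy at ωB97M-V/def2-TZVP//B3LYP-D3(BJ)/def2-SVP in the gas phase, unless something else is named, and a barrier is counted from the minimum at the reactant end of the path. On the ranking of the two barriers, the blind forecast that path 2 would have the lower barrier holds: the barrier in electronic energy above the minimum at the reactant end of the path at ωB97M-V/def2-TZVP//B3LYP-D3(BJ)/def2-SVP in the gas phase on path 2, 38.8 kcal/mol, is lower than that on path 1, 84.0 kcal/mol. Their distance apart is a separate matter: the blind forecast of 30.0 kcal/mol for the gap by which path 2 would lie below the other, both barriers taken in electronic energy above the minimum at the reactant end of the path at ωB97M-V/def2-TZVP//B3LYP-D3(BJ)/def2-SVP in the gas phase, came out 15.2 kcal/mol too small. In the calculation, the barrier in electronic energy above the minimum at the reactant end of the path at ωB97M-V/def2-TZVP//B3LYP-D3(BJ)/def2-SVP in the gas phase of path 2 lies 45.2 kcal/mol below that of path 1. Path 2 is favoured over path 1, of the paths computed.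

The ends of the two paths come next. According to the optimised minima, the reaction energy in electronic energy between the minima at the two ends of the path at ωB97M-V/def2-TZVP//B3LYP-D3(BJ)/def2-SVP in the gas phase on path 2, 17.3 kcal/mol, is lower than that on path 1, 69.7 kcal/mol.

The saddle points themselves can then be looked at through the changing bonds; here charges are IAO charges and bond orders are Wiberg bond orders in the IAO basis, at B3LYP-D3(BJ)/def2-SVP. As to their place along the paths, the transition state is late in both paths. In the three-membered ring of C1, C5 and C7, C1-C7 has made 80% of its change in bond order at the transition state of path 1, and C1-C5 has made 61% of its change in bond order. The charges there are -0.17 e on C1, -0.04 e on C7 and 0.17 e on C5. In the ring opening, C1-N8 has made 64% of its change in bond order at the transition state of path 2. The two atoms that part carry -0.40 e on C1 and -0.10 e on N8.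

The level of the geometries has barriers of its own. The shift of the methylene carbon shows a barrier on path 1 of 89.1 kcal/mol in electronic energy above the minimum at the reactant end of the path at B3LYP-D3(BJ)/def2-SVP in the gas phase. The ring opening shows a barrier on path 2 of 30.6 kcal/mol in electronic energy above the minimum at the reactant end of the path at B3LYP-D3(BJ)/def2-SVP in the gas phase.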